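A: On seeing `C[CH:1]([CH:2]=O)[CH2:7][CH2:3]N` go to `C=CC` and `NCC=O`, the forecaster thought of a four-centre exchange of single bonds. It reasoned that orbital overlap in such a square array would be poor.

B: Let me read the drawing for myself. C2 is the formyl carbon and it sits on C1. C3 bears the amino group and is joined to C7. What has to happen?

A: C1-C2 breaks, C7-C3 breaks, and C3-C2 forms. C1-C7 rises to a double bond, which gives the alkene. The reacting atoms form a ring of four atoms at the saddle point.

B: How did the forecaster get from there to a height?

A: The forecaster argued that two carbon-carbon single bonds would have to stretch before the new one could pay anything back. It expected a very high climb for that kind of exchange. The forecaster thought that the carbonyl, the amino group and the methyl group should ease matters somewhat, and it expected them to leave the four-centre character untouched.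

B: And the geometry?

A: The forecaster reasoned that one bond forming against two breaking should give balanced changes in bond order. It therefore expected a central saddle point. The forecaster pictured the breaking bond from C1 to C2 and the forming bond from C3 to C2 as stretched to the same distance.

B: Then let us take the geometry before any energy. What does the optimised saddle point look like for the forming bond?

A: It has C3-C2 at 2.01 Å at the transition state, against C3-C2 at 1.52 Å at the product end of the path. On that distance, the blind forecast of 2.12 Å for C3-C2 at the transition state is 0.11 Å longer than the calculated value and counts as a hit.

B: Next the bond that the formyl carbon leaves.

A: The reactant starts with C1-C2 at 1.52 Å at the reactant end of the path, and the saddle point holds C1-C2 at 1.76 Å at the transition state. The forecast of 2.10 Å for C1-C2 is 0.34 Å longer than the calculated value.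

B: The third bond had no length attached to it by anyone. Where does it stand?

A: The computed structure shows C7-C3 at 2.40 Å, and C1-C2 at the transition state, 1.76 Å, is shorter than C7-C3, 2.40 Å.

B: Lengths are one measure. How far have the bonds come in bond order?

A: A word on the measure: the bond orders are of Wiberg's kind, in the IAO basis and the charges are IAO charges, at B3LYP-D3(BJ)/def2-SVP. By it, C7-C3 stands at 80% of its change in bond order at the transition state, while C3-C2 stands at 46% of its change in bond order and C1-C2 stands at 42% of its change in bond order. These changes are less balanced than the forecaster expected, with C7-C3 well ahead of the other two bonds.

B: What of the sequence along the path?

A: Along the path C7-C3 changes before C3-C2, and along the path C3-C2 and C1-C2 change together. The motion at the top tells its own part: of the stretching of the three forming and breaking bonds in the imaginary mode, C3-C2 makes up 48%, and of the stretching of the three forming and breaking bonds in the imaginary mode, C7-C3 makes up 3%.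

B: So where on the path does the saddle point lie overall?

A: The three forming and breaking bonds have made 56% of their change in bond order on average at the transition state. As to its position, the blind forecast that the transition state would be central holds: the saddle point is central.

B: That leaves the height. Under which convention do you quote it?

A: For the energies, the level is M06-2X/def2-TZVP//B3LYP-D3(BJ)/def2-SVP in the gas phase and the energies are given in electronic energy, unless something else is named; a barrier is counted from the minimum at the reactant end of the path. The products lie at a 20.1 kcal/mol reaction energy in electronic energy between the minima at the two ends of the path at M06-2X/def2-TZVP//B3LYP-D3(BJ)/def2-SVP in the gas phase.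

B: And the climb itself?

A: The calculation finds a barrier in electronic energy above the minimum at the reactant end of the path at M06-2X/def2-TZVP//B3LYP-D3(BJ)/def2-SVP in the gas phase that comes to 87.6 kcal/mol. Set against this number, the blind forecast of 78.0 kcal/mol for the barrier in electronic energy above the minimum at the reactant end of the path at M06-2X/def2-TZVP//B3LYP-D3(BJ)/def2-SVP in the gas phase lies 9.6 kcal/mol under the calculated value.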